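In `O=[CH:8][C:2](O)(O)C[CH:1]=[O:6]>>O=[CH:8][O:6][CH:1]1C[C:2]1(O)O`, C2-C1 has to form, C8-O6 has to form and C2-C8 has to break. The steps classed with this one are steps that start from one molecule, taken from two public data sets and computed anew; they share one pattern of bonds with it: a carbon-carbon bond forms, a carbon-oxygen bond forms, a carbon-carbon bond breaks and a carbon-oxygen double bond becomes a single bond. The sorting looks at the changing bonds and at which of them share an atom, at nothing beyond in the molecule; the members hold up to 10 non-hydrogen atoms. The reactant is an open chain of four carbon atoms with an aldehyde group at each end. C8 is the carbonyl carbon of one aldehyde group, bears one hydrogen and is bonded to C2. C2 carries two hydroxyl groups on the same carbon and is joined to C1 through a methylene group with its two hydrogens. C1 is the carbonyl carbon of the second aldehyde group, bears one hydrogen and is doubly bonded to O6. In this one step, C1-O6 drops to a single bond. At the saddle point, C1, C2, C8 and O6 form a ring of four atoms. The product `O=[CH:8][O:6][CH:1]1C[C:2]1(O)O` holds a new three-membered ring made of C1, C2 and the methylene carbon. In that ring C2 bears the two hydroxyl groups, and C1 bears a hydrogen and O6. O6 now links C1 to C8, which is the carbonyl carbon of a formate ester. B3LYP-D3(BJ)/def2-SVP, gas phase, for energies, geometries and harmonic frequencies alike; in this class one molecule passes through the saddle point, and both barriers count from the minimum at the reactant end of the path. A barrier with zero-point energy is the electronic barrier plus the change in the energy that vibrations retain at absolute zero. This step's barrier: 72.3 kcal/mol in electronic energy, 71.5 kcal/mol with zero-point energy; the correction is -0.8 kcal/mol. Four in five of 118 counted steps of the class show a correction from -3.8 kcal/mol to -1.5 kcal/mol, median -2.3 kcal/mol; this step's correction lies over that range. To estimate a further step of this class, take 2.3 kcal/mol off its electronic barrier and expect to be within 1.5 kcal/mol, as for at least four in five counted steps. 72.3 kcal/mol less 2.3 kcal/mol leaves 70.0 kcal/mol; computed: 71.5 kcal/mol; the gap, 1.5 kcal/mol, lies inside the margin; the margin is the longer of that range's two sides from the median, so a step beyond the end nearer the median can still lie inside it.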